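`CS[c:3]1o[cH:9][cH:6][cH:8]1.FC[CH:2]=[O:1]>>CS[C@@:3]12O[C@@H:9]([CH:6]=[CH:8]1)[C@@H:2](CF)[O:1]2`

`CC[c:3]1o[cH:9][cH:6][cH:8]1.FC[CH:2]=[O:1]>>CC[C@@:3]12O[C@@H:9]([CH:6]=[CH:8]1)[C@@H:2](CF)[O:1]2`

Taken from left to right as drawn, each of the two reactions is a hetero-Diels-Alder reaction of a diene with a heterodienophile.

The single change between the two structures is the group on C3: a methylthio group in the methylthio member, an ethyl group in the ethyl member. On the left-hand side of each reaction stand two molecules: a furan ring that carries this group, and an aldehyde with a fluoromethyl group on its carbonyl carbon C2. On the right-hand side stands one bridged bicyclic molecule. Two bonds form, and they are the same two in both members: C9-C2 forms, from ring carbon to carbonyl carbon, and C3-O1 forms, from the group-bearing ring carbon to the carbonyl oxygen. The double bonds of the left-hand side are gone: C2-O1 drops to a single bond, C9-C6 drops to a single bond, C8-C3 drops to a single bond, and C6-C8 rises to a double bond. C3 and C9 are the bridgeheads of the product, linked through the ring oxygen, through C8 and C6, and through O1 and C2. The changed group sits directly on an atom whose bonds change, on both sides: on the left on C3, a ring carbon bonded to the ring oxygen and C8; on the right on C3 as a bridgehead, which also holds the new bond to O1.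

One definition serves both members: right-hand side less left-hand side, taken between the separate, relaxed molecules of the two sides; neither the kind of energy nor the medium changes: each number is an electronic reaction energy in the gas phase; structures are not part of the comparison: reactants and products are those optimised at B3LYP-D3(BJ)/def2-SVP for both levels; which member has the lower, that is the more negative, reaction energy is said only for differences above 1.0 kcal/mol.

Taken at B3LYP/def2-SVP, the reaction energy is 9.0 kcal/mol in the methylthio member's case and 7.1 kcal/mol in the ethyl member's; the ethyl member's reaction energy is the lower of the two, by 1.9 kcal/mol.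

The methylthio member's reaction energy at B3LYP-D3(BJ)/def2-SVP amounts to 2.0 kcal/mol, the ethyl member's to 0.3 kcal/mol; the ethyl member's reaction energy is the lower of the two, by 1.7 kcal/mol.

Run the ethyl member's reaction forwards and the methylthio member's backwards, on paper: the energy of that exchange is the ethyl member's reaction energy less the methylthio member's.

Between B3LYP/def2-SVP and B3LYP-D3(BJ)/def2-SVP the shifts in reaction energy are -7.0 kcal/mol for the methylthio member, -6.8 kcal/mol for the ethyl member; the difference was -1.9 kcal/mol and becomes -1.7 kcal/mol: a change of 0.2 kcal/mol.

For 1,499 counted pairs from 1,358 reactions of the class, signs aside, the median is 6.8 kcal/mol for a reaction energy's shift and 0.4 kcal/mol for a difference's change, and 1.3 kcal/mol bounds the change in eight pairs out of ten; of 1,148 pairs with a lower member at B3LYP/def2-SVP, that member is still the lower at B3LYP-D3(BJ)/def2-SVP in 1,013, the other one in 6, and the call is too close in 129; this pair was itself counted for the class.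

If a pair is a new one of this class, no correction is applied: the difference at B3LYP/def2-SVP is taken over at B3LYP-D3(BJ)/def2-SVP, and eight times out of ten that misses by 1.3 kcal/mol or less; the ranking is kept in 1,013 of 1,148 ranked pairs; a difference changes by 0.4 kcal/mol in the median, a reaction energy on its own shifts by 6.8 kcal/mol: at least twice as much; agreement between the two settings is counted; the accuracy of either level is a separate matter.

Held against that rule, this pair's difference changes by 0.2 kcal/mol, within the rule's 1.3 kcal/mol; the ethyl member stays the lower member, at B3LYP/def2-SVP and at B3LYP-D3(BJ)/def2-SVP.

How often such an estimate holds was counted on some computed cases of the class; for further cases it may hold less often.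

On the same geometries the more reliable ωB97M-V/def2-TZVP gives reaction energies of -1.6 kcal/mol for the methylthio member and -3.3 kcal/mol for the ethyl member. In electronic energy the step for the ethyl member is therefore downhill, not uphill.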